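Notes to self on the nitrile-to-isonitrile step of the hydroxycyclopropane. Reaction as drawn: `O[C@H]1C[C@H:6]1[C:3]#[N:8]>>O[C@H]1C[C@H:6]1[N+:8]#[C-:3]`.

Start with what sits where. C6 is a ring carbon of the cyclopropane and carries the cyano group through C3, with N8 at the outer end of the triple bond. One ring neighbour of C6 is the carbon that bears the hydroxyl group, the other is the methylene carbon. In the product `[C-:3]#[N+:8][C@@H:6]1C[C@@H]1O` the same ring and the same hydroxyl group are still there, but the two-atom unit is turned round. N8 is now the atom attached to C6 and carries a formal positive charge, and C3 is terminal with a formal negative charge.

Only two bonds change. C6-C3 breaks. C6-N8 forms. The C3-N8 triple bond is drawn triple on both sides. At the saddle point the reacting atoms C6, C3 and N8 form a ring of three atoms.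

The saddle point and the minima on both sides of it were optimised at B3LYP-D3(BJ)/def2-SVP in the gas phase; each other level is a single point on those structures. Convention for these notes: unless something else is named, an energy here is an electronic energy at B3LYP-D3(BJ)/def2-SVP in the gas phase, and a barrier is counted from the minimum at the reactant end of the path.

Questions to carry along. How high is the climb for turning the cyano unit round on C6? How much does that number move when the level changes?

Barriers come ahead of the shifts: the barrier in electronic energy above the minimum at the reactant end of the path in the gas phase, always with the saddle point and the minima on both sides as optimised at B3LYP-D3(BJ)/def2-SVP, comes to 64.4 kcal/mol at B3LYP-D3(BJ)/def2-SVP, 64.9 kcal/mol at B3LYP/def2-SVP and 60.5 kcal/mol at ωB97M-V/def2-TZVP.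

Now the reaction energies, same order of levels. At the geometry's own level the calculation gives a reaction energy of 21.8 kcal/mol in electronic energy between the minima at the two ends of the path at B3LYP-D3(BJ)/def2-SVP in the gas phase. Leaving out the dispersion term, it gives a reaction energy of 22.0 kcal/mol in electronic energy between the minima at the two ends of the path at B3LYP/def2-SVP//B3LYP-D3(BJ)/def2-SVP in the gas phase. With the third level it gives a reaction energy of 22.1 kcal/mol in electronic energy between the minima at the two ends of the path at ωB97M-V/def2-TZVP//B3LYP-D3(BJ)/def2-SVP in the gas phase.

Then the shifts in the barrier. For the dispersion term, the calculation finds that at B3LYP-D3(BJ)/def2-SVP, in electronic energy, the D3(BJ) dispersion term moves the barrier, counted from the minimum at the reactant end of the path, by 0.5 kcal/mol, which counts as about the same. For the third level, set against B3LYP-D3(BJ)/def2-SVP, ωB97M-V/def2-TZVP//B3LYP-D3(BJ)/def2-SVP lowers the barrier, counted from the minimum at the reactant end of the path, by 3.8 kcal/mol, both in electronic energy in the gas phase.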